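In `CC/[N:1]=[C:3](\C)[N:7](C)[C:2](=O)CC(=O)OC>>CC[N:1](/[C:3](C)=[N:7]/C)[C:2](=O)CC(=O)OC`, an ethyl group sits on N1, a methyl group sits on C3, and a second methyl group sits on N7, which is also bonded to the acyl carbon C2. The step drawn here, read from left to right, is a 1,3-shift of an acyl group between the two nitrogens of an amidine.

What is the molecule on the left? Its central carbon, C3, bears a methyl group and two nitrogens: N1 through a double bond and N7 through a single bond. N1 has two neighbours, its ethyl group and C3. N7 has three neighbours: C3, its methyl group and C2. Left and right hold the same atoms, and neither structure carries a formal charge.

What does the acyl group consist of? C2 is a carbonyl carbon. Besides its oxygen and N7, it bears a methylene carbon, and this methylene carbon is joined to a methyl ester group. The carbonyl oxygen on C2, the methylene carbon and the ester group are drawn unchanged on both sides. Neither structure contains a ring.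

Which bonds change among N1, N7, C2 and C3? C2-N1 forms and C2-N7 breaks. N7-C3 rises to a double bond, and C3-N1 drops to a single bond.

What is new on the right? The acyl group now stands on N1, which bears the ethyl group, C2 and C3 through single bonds. N7 now has two neighbours, its methyl group and C3.

On geometries from B3LYP-D3(BJ)/def2-SVP throughout: electronic energies in the gas phase, with barriers from the reactant at its lowest located minimum. Between M06-2X/def2-TZVP and ωB97M-V/def2-TZVP this step's barrier moves by -1.6 kcal/mol: from 29.8 kcal/mol to 28.2 kcal/mol. Of its class 49 steps are computed alike: for them that move has a median of -1.7 kcal/mol, and eight of ten lie between -2.0 kcal/mol and -1.3 kcal/mol: this step lies inside that span. A next step of this class computed alike: its barrier at M06-2X/def2-TZVP plus the class's median, give or take 0.4 kcal/mol, is what to expect at ωB97M-V/def2-TZVP: it held in eight of ten or more of these steps. For this step too the sum came within the allowance: 28.1 kcal/mol, 0.1 kcal/mol from its barrier at ωB97M-V/def2-TZVP; without the median added the miss is 1.6 kcal/mol; this step is itself among the 49 steps counted.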